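Before the forecaster lay the structures, the bonds that change, the level and the medium; no number of the calculation lay before it. The reaction as drawn is `O=[CH:9][CH2:4]/[CH:5]=[CH:3]/O>>O=[CH:9][CH:3](O)[CH:5]=[CH2:4]`.

What happens to the skeleton? In the reactant, C9 is the carbon of the formyl group and is bonded to the methylene carbon C4. C4 is bonded to C5, and C5 is doubly bonded to C3, which carries the hydroxyl group. In the product, C9 is bonded to C3, which keeps its hydroxyl group, and C5 is doubly bonded to C4. So C3-C9 forms and C4-C9 breaks, while C4-C5 rises to a double bond and C3-C5 drops to a single bond. The formyl group moves from one end of a three-carbon chain to the other. The reacting atoms C3, C4, C5 and C9 form a ring of four atoms at the transition state.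

How high should such a shift be? The forecaster reasoned that a concerted shift of this type would find no easy orbital pathway. It thought that the migrating carbon would have to pass over the allyl-like unit with both partial bonds long and weak. The hydroxyl group on C3 should donate electrons and the formyl group should accept them. The forecaster expected this push and pull to ease the climb below that of an unsubstituted shift, but it judged that the barrier would still not be low.

Where on the path should the transition state lie? The forecaster reasoned that reactant and product would be close in energy because each held one carbonyl, one carbon-carbon double bond and one hydroxyl group. With the migrating group passing through a bridged geometry, a central transition state should result. Both changing bonds would be stretched beyond a normal single bond and would be of similar length. The forecaster expected the forming C3-C9 to be slightly longer than the breaking C4-C9.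

What does the calculation make of the crossing? It finds a saddle point with a single imaginary frequency of 938i cm-1, and the path runs in one stage. Of the stretching of the two forming and breaking bonds in the imaginary mode, C3-C9 makes up 40%.

How long are the two bonds to C9? The path finishes with C3-C9 measuring 1.53 Å at the product end of the path, against C3-C9 measuring 2.06 Å at the transition state. The forecast of 2.15 Å for C3-C9 was 0.09 Å too long, which counts as a hit. The path starts with C4-C9 measuring 1.52 Å at the reactant end of the path, against C4-C9 measuring 2.07 Å at the transition state. The forecast of 2.10 Å for C4-C9 was 0.03 Å too long, which counts as a hit. Set side by side, C3-C9 at the transition state, 2.06 Å, and C4-C9, 2.07 Å, are about the same.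

How far have the bonds come? In what follows, by bond order is meant the Wiberg bond order in the IAO basis, by charge the IAO charge, at B3LYP-D3(BJ)/def2-SVP. The two bonds to C9 show a C3-C9 bond order of 0.40 at the transition state and a C4-C9 bond order of 0.43. The carbon chain carries a C4-C5 bond order of 1.31 and a C3-C5 bond order of 1.28. In terms of progress, C3-C9 stands at 41% of its change in bond order, and C4-C9 stands at 56% of its change in bond order. The two forming and breaking bonds have made 49% of their change in bond order on average, with a synchronicity of 0.85 at the transition state. At the transition state, C3-C9 is less advanced than C4-C9. The blind forecast that the transition state would be central holds: this is a central transition state.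

What remains is the energy. Barriers are counted from the minimum at the reactant end of the path; unless something else is named they are given in electronic energy, in the gas phase, at ωB97M-V/def2-TZVP//B3LYP-D3(BJ)/def2-SVP. The calculation gives a reaction energy in electronic energy between the minima at the two ends of the path at ωB97M-V/def2-TZVP//B3LYP-D3(BJ)/def2-SVP in the gas phase that comes to 6.0 kcal/mol. At this level, that is more uphill than the forecaster's guess that reactant and product would be close in energy. The climb itself comes out as a barrier in electronic energy above the minimum at the reactant end of the path at ωB97M-V/def2-TZVP//B3LYP-D3(BJ)/def2-SVP in the gas phase that comes to 70.3 kcal/mol. The blind forecast of 44.0 kcal/mol for the barrier in electronic energy above the minimum at the reactant end of the path at ωB97M-V/def2-TZVP//B3LYP-D3(BJ)/def2-SVP in the gas phase was 26.3 kcal/mol too low.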